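`CC[S@@+:7]([CH-:2]C)[CH2:9][CH3:6]`

S7 carries a positive charge and three carbon groups. One is a plain ethyl group. The second is the ethyl chain that runs from S7 through C9 to C6, and H6 sits on C6. The third is C2, which carries the negative charge and a methyl group.

The reaction as drawn is `CC[S@@+:7]([CH-:2]C)[CH2:9][CH3:6]>>CC[S:7][CH2:2]C.[CH2:9]=[CH2:6]`.

The step drawn here, read from left to right, is an alpha',beta elimination of a free sulfonium ylide over five centres, the ylide carbon taking the beta hydrogen, giving an alkene and a sulfide.

Which bonds change? H6-C2 forms, H6-C6 breaks and C9-S7 breaks, while C6-C9 rises to a double bond.

What should such a step cost? The forecaster reasoned that C2 was a strong base and that the hydrogens on C6 were somewhat acidic beside the sulfonium centre. It expected the barrier of a typical cyclic elimination with a good internal base.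

And what should it release? The forecaster reasoned that the charge separation of the reactant had no solvent to support it. It expected the neutral products to lie below the reactant. The forecaster assumed that the new carbon-carbon pi bond would roughly repay the lost carbon-sulfur sigma bond.

How high is the saddle point? Unless something else is named, barriers are counted from the reactant at its lowest located minimum and given in electronic energy, in the gas phase, at ωB97M-V/def2-TZVP//B3LYP-D3(BJ)/def2-SVP. The calculation gives the step a barrier of 19.0 kcal/mol at ωB97M-V/def2-TZVP//B3LYP-D3(BJ)/def2-SVP in the gas phase, in electronic energy, above the reactant at its lowest located minimum.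

The blind forecast of 21.0 kcal/mol for the barrier in electronic energy above the reactant at its lowest located minimum at ωB97M-V/def2-TZVP//B3LYP-D3(BJ)/def2-SVP in the gas phase was 2.0 kcal/mol too high, which counts as a hit.

Where does the count begin? The minimum at the reactant end of the path is a starting point of its own, and from it the step has a barrier of 19.0 kcal/mol at ωB97M-V/def2-TZVP//B3LYP-D3(BJ)/def2-SVP in the gas phase, in electronic energy, above the minimum at the reactant end of the path.

What do other levels make of the same structures? One set of structures, the saddle point and the minima on both sides as optimised at B3LYP-D3(BJ)/def2-SVP, gives a barrier in electronic energy above the reactant at its lowest located minimum in the gas phase of 10.3 kcal/mol at B3LYP-D3(BJ)/def2-SVP, 14.6 kcal/mol at M06-2X/6-31G(d), 15.6 kcal/mol at PBE0-D3(BJ)/def2-TZVP and 19.0 kcal/mol at ωB97M-V/def2-TZVP.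

Taking the geometry's own level as the base, from B3LYP-D3(BJ)/def2-SVP to M06-2X/6-31G(d)//B3LYP-D3(BJ)/def2-SVP the barrier, counted from the reactant at its lowest located minimum, rises by 4.3 kcal/mol; both barriers are in electronic energy in the gas phase. Likewise, from B3LYP-D3(BJ)/def2-SVP to PBE0-D3(BJ)/def2-TZVP//B3LYP-D3(BJ)/def2-SVP the barrier, counted from the reactant at its lowest located minimum, rises by 5.3 kcal/mol; both barriers are in electronic energy in the gas phase.

What does a continuum medium do to the saddle point? The barrier, counted from the reactant at its lowest located minimum, rises by 1.3 kcal/mol on the way from the gas phase into the SMD (solvation model based on density) continuum model of acetonitrile, at B3LYP-D3(BJ)/def2-SVP, in electronic energy. With a second medium, the barrier, counted from the reactant at its lowest located minimum, moves by 0.5 kcal/mol on the way from the gas phase into a conductor-like polarizable continuum model of toluene, at B3LYP-D3(BJ)/def2-SVP, in electronic energy: the two values count as about the same. For the third, the barrier, counted from the reactant at its lowest located minimum, moves by 0.5 kcal/mol on the way from the gas phase into the SMD (solvation model based on density) continuum model of toluene, at B3LYP-D3(BJ)/def2-SVP, in electronic energy: the two values count as about the same.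

Where does the step lead? The path ends at a -30.7 kcal/mol reaction energy at ωB97M-V/def2-TZVP//B3LYP-D3(BJ)/def2-SVP in the gas phase, in electronic energy, between the minima at the two ends of the path. The optimisation gives a -33.6 kcal/mol reaction energy at B3LYP-D3(BJ)/def2-SVP in the gas phase, in electronic energy, between the minima at the two ends of the path. The products stand at a -28.4 kcal/mol reaction energy at ωB97M-V/def2-TZVP//B3LYP-D3(BJ)/def2-SVP in the gas phase, in electronic energy, between the separate, relaxed molecules of the two sides.

The blind forecast of -30.0 kcal/mol for the reaction energy in electronic energy between the separate, relaxed molecules of the two sides at ωB97M-V/def2-TZVP//B3LYP-D3(BJ)/def2-SVP in the gas phase was 1.6 kcal/mol too low, which counts as a hit.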